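The bonds to be made and broken, named by their atom labels, can be read from the reaction as drawn: `CC(C)(C)[C:5](/[CH:8]=[CH:2]\[CH:7]=[CH2:3])=[C:4]=O>>CC(C)(C)[C:5]1=[CH:8][CH:2]=[CH:7][CH2:3][C:4]1=O`. As drawn, from left to right, this step is a six-electron ring closure of a dienylketene to a cyclohexa-2,4-dienone. C4-C3 is the one new bond: it closes the chain on itself, joining the ketene carbon C4 to the methylene end C3. The drawing shows no atom leaving and no link between two atoms lost outright. Drawn double bonds and single bonds trade places along the chain. C4-C5 drops to a single bond. C8-C2 drops to a single bond, and C7-C3 drops to a single bond as well. C5-C8 rises to a double bond, and C2-C7 rises to a double bond. The left side is an open chain, with the ketene unit at one end and the methylene C3 at the other end of a diene. The right side is a six-membered cyclic ketone with two ring double bonds. C4 bears the oxygen, and C3 bears two hydrogens and no substituent. In the product, C3 is a saturated ring carbon bonded to the carbonyl carbon C4. A tert-butyl group stands on C5. The reactant is drawn cis across C8-C2, with C5 and C7 on the same side. The level is B3LYP-D3(BJ)/def2-SVP in the gas phase, for geometries and harmonic frequencies too; in this class one molecule becomes another; both reaction energies are differences between the reactant and the product, each at its lowest located minimum, product side less reactant side. The correction of this step is +2.1 kcal/mol: its reaction energy is -28.3 kcal/mol in electronic energy and -26.2 kcal/mol with zero-point energy. Every vibration keeps some energy even at absolute zero, its zero-point energy; the number of molecules stays the same, so no free motion is traded for vibration: the correction comes from vibrations that have grown stiffer or softer. Taking every class together, over 14,077 computed steps in which one molecule becomes another, none larger than 26 non-hydrogen atoms, the correction has a median of 0.0 kcal/mol, and four in five lie between -0.9 kcal/mol and +1.8 kcal/mol; for any such step of a class not counted here the electronic reaction energy stands as the estimate; margin 1.8 kcal/mol. The 127 steps counted for this class have their median correction at +1.8 kcal/mol, and four in five of the corrections lie between +1.6 kcal/mol and +2.3 kcal/mol; the step told here stands inside that range. With the class known, add 1.8 kcal/mol to a further step's electronic reaction energy to get the one with zero-point energy, with a margin of 0.5 kcal/mol, as far as that range reaches from the median; such a margin covers the correction alone and says nothing of how accurate either reaction energy is. This step by the coarser rule: -28.3 kcal/mol unchanged, against -26.2 kcal/mol from the calculation, a gap of 2.1 kcal/mol, outside that rule's margin of 1.8 kcal/mol. By the class's median, -28.3 kcal/mol plus 1.8 kcal/mol, the estimate for this step is -26.5 kcal/mol: a gap of 0.3 kcal/mol to the computed -26.2 kcal/mol, inside the class's margin of 0.5 kcal/mol; the nearer estimate is the class's.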